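The exam question: for the step `CC(=O)O/[CH:3]=[CH:9]/[C:4](C)=[CH2:1].C[C:5]#[C:8]C#N>>CC(=O)O[C@H:3]1[CH:9]=[C:4](C)[CH2:1][C:5](C)=[C:8]1C#N`, how high is the barrier and what does the transition state look like?

On first sight of the structures the forecaster reasoned that the ester oxygen on C3 would push electron density through the diene and make the far terminus C1 the most nucleophilic carbon. It reasoned that the cyano group on C8 would pull electron density away and make C5 the most electrophilic site. The forecaster concluded that C1 and C5 would make the strongest contact. From that pairing one would expect C1-C5 to be the shorter bond at the transition state and C3-C8 the longer one. The forecaster argued that the linear triple bond must bend and that this should make the alkyne less reactive than an alkene. It expected the cyano group and the oxygen to bring the orbital gap down, and it inferred a definite barrier from that balance. The forecaster pictured the forming bonds as partly made and the diene as partly flattened. It concluded that the transition state would be central.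

As drawn, from left to right, this step is a Diels-Alder reaction with an alkyne as the dienophile.

Partner A is `[CH2:1]=[C:4](C)/[CH:9]=[CH:3]/OC(C)=O`, which bears C1, C3, C4 and C9, and partner B is `C[C:5]#[C:8]C#N`, which bears C5 and C8. In the drawing C3 bears the ester oxygen, C4 bears a methyl group and C1 is a methylene end, while C5 bears a methyl group and C8 bears the cyano group. C1-C5 and C3-C8 are the new bonds, and a six-membered ring closes. C4-C9 rises to a double bond, while C1-C4 and C9-C3 each drop to a single bond. The triple bond C5-C8 of partner B is drawn as a double bond in the product.

The answer starts at the saddle point itself. It carries a single imaginary frequency of 389i cm-1, and the path has a single stage. The reacting atoms form a ring of six atoms there. What are the distances across that ring? The optimised structure has C1-C5 measuring 2.09 Å at the transition state. The forecast of 2.12 Å for C1-C5 is 0.03 Å longer than the calculated value and counts as a hit. The other forming bond stands with C3-C8 measuring 2.57 Å; the forecast of 2.48 Å for C3-C8 is 0.09 Å shorter than the calculated value and counts as a hit. The closed ring has C1-C5 measuring 1.50 Å at the product end of the path and C3-C8 measuring 1.51 Å. In the imaginary mode, C1-C5 makes up 82% of the stretching of the two forming bonds in the imaginary mode.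

How far have the bonds come at this point? The bond orders are of Wiberg's kind, in the IAO basis and the charges are IAO charges, at B3LYP-D3(BJ)/def2-SVP. Across the ring the calculation has a C1-C5 bond order of 0.41 at the transition state and a C3-C8 bond order of 0.16. Within partner A the structure shows a C4-C9 bond order of 1.31, a C1-C4 bond order of 1.45 and a C9-C3 bond order of 1.54. Partner B has a C5-C8 bond order of 2.27. Expressed as progress, C1-C5 has made 40% of its change in bond order, and C3-C8 has made 17% of its change in bond order. On average the two forming bonds stand at 28% of their change in bond order. The blind forecast that the transition state would be central does not hold: the transition state is early. As for the sequence, along the path C1-C5 changes before C3-C8.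

What happens to the charge between the two molecules? Partner A has given up 0.19 e of charge at the transition state, and partner B has taken up 0.19 e of charge at the transition state.

The energies come next, and unless something else is named, an energy here is an electronic energy at ωB97M-V/def2-TZVP on geometries from B3LYP-D3(BJ)/def2-SVP in the gas phase and a barrier is counted from the separated molecules. Where do the frontier orbitals lie? The calculation places the HOMO of partner A at -6.2 eV at B3LYP-D3(BJ)/def2-SVP and the LUMO of partner B at -1.2 eV at B3LYP-D3(BJ)/def2-SVP. Between the two pairings, the gap from the HOMO of partner B to the LUMO of partner A at B3LYP-D3(BJ)/def2-SVP, 7.0 eV, is larger than the gap from the HOMO of partner A to the LUMO of partner B at B3LYP-D3(BJ)/def2-SVP, 4.9 eV.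

What does it cost to bring the partners into shape? Here the electronic distortion energy of partner A at B3LYP-D3(BJ)/def2-SVP in the gas phase, 15.9 kcal/mol, and that of partner B, 15.1 kcal/mol, are about the same. Set against that cost stands an electronic interaction energy of -19.2 kcal/mol between the two distorted partners at the transition state at B3LYP-D3(BJ)/def2-SVP in the gas phase.

Across the whole step the calculation arrives at a reaction energy of -64.4 kcal/mol at ωB97M-V/def2-TZVP//B3LYP-D3(BJ)/def2-SVP in the gas phase, in electronic energy, between the separate, relaxed molecules of the two sides. Now the climb itself. The geometry method alone gives an 11.9 kcal/mol barrier at B3LYP-D3(BJ)/def2-SVP in the gas phase, in electronic energy, above the separated molecules. The answer to the question is a 19.2 kcal/mol barrier at ωB97M-V/def2-TZVP//B3LYP-D3(BJ)/def2-SVP in the gas phase, in electronic energy, above the separated molecules. The blind forecast of 20.0 kcal/mol for the barrier in electronic energy above the separated molecules at ωB97M-V/def2-TZVP//B3LYP-D3(BJ)/def2-SVP in the gas phase lies 0.8 kcal/mol over the calculated value and counts as a hit.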